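`c1[c:1]([Cl:5])[c:9]([cH:4]cc1Cl)-[c:10]1[cH:7]ccc2c(c(n[cH:8][c:3]21)C)N(CCC)CCC`

A dichlorophenyl ring, with chlorines at its ortho and para positions, and a fused bicyclic core holding one ring nitrogen meet at the moving bond, C10-C9, in `c1[c:1]([Cl:5])[c:9]([cH:4]cc1Cl)-[c:10]1[cH:7]ccc2c(c(n[cH:8][c:3]21)C)N(CCC)CCC`. The origin of geometries and energies is a neural network potential, OrbMol v2. A dipropylamino group and a methyl group sit on the nitrogen-bearing ring of the core, away from that bond. No bond forms or breaks: this is a turn around the bond linking two aromatic rings, through the flat form. Of the four atoms beside the axis, C3 belongs to a fused ring, C7 bears a hydrogen, C1 bears a chlorine and C4 bears a hydrogen. In the flat form C3 lines up with C4, and C7 with C1. A second flat form, C3 beside C1, was left out.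

The forecaster first read the moving bond as a naphthyl-like biaryl, joined at a position next to the ring fusion and therefore busier on one side than a simple biphenyl. It took the neighbour of the fusion carbon to carry a peri hydrogen pointing at the aryl ring, and it judged the specified passage the kinder of the two, sending the small ortho hydrogen past that peri hydrogen and the chlorine past the ordinary ortho hydrogen, where the alternative pushed chlorine into the peri pocket. Even so, it saw both flanks meeting at once, and it priced the hydrogen-against-hydrogen contact from phenyl-substituted naphthalenes, then added a somewhat cheaper charge for the chlorine-against-hydrogen contact. It allowed some relief from bending the exocyclic bond, splaying angles and puckering the rings, and it therefore committed to a total slightly under the plain sum. It dismissed the distant amino, methyl and para chlorine groups as minor electronic influences, reasoning that little conjugation operated here. For the starting form it reasoned that the peri hydrogen and ortho chlorine together drove the rings far from coplanar, stopping short of fully perpendicular because some conjugation remained.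

The calculation followed the passage from the starting form to the final form, which are drawn alike. The twist of one ring against the other moves from about 75° through 12° at the top of the barrier to about 75°. For the twist at the start the guess, 75°, equals what was computed. At the top of the barrier, where C3 meets C4, H8···H4 is down to 1.69 Å, and on the edge where C7 faces C1, the closest contact at the top of the barrier is H7···Cl5 at 2.29 Å. The potential imitates ωB97M-V with def2-TZVPD. At the top of the barrier the torsion angle C3-C10-C9-C1 comes to 165°. C10-C9 stands at 1.51 Å at the top of the barrier, against 1.49 Å in the starting form and 1.49 Å in the final form, and the angle C7-C10-C9 stays at 120° throughout. The zero is the starting minimum, with gas-phase electronic energy, except where stated. The calculation located a saddle point 22.5 kcal/mol above the start in electronic energy and gave a free energy barrier of 23.8 kcal/mol at 298 K (low modes treated after Grimme). A single starting conformer lies behind the barrier. For the barrier in electronic energy the guess came to 18.0 kcal/mol, 4.5 kcal/mol too low. The end lies at 0.2 kcal/mol in electronic energy against the start, which counts as level. The free energy of the step at 298 K comes to 0.3 kcal/mol.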